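`C[C@@H]1CCn2nc(COc3ccccc3)cc2[C:4]1=[O:7].[IrH+:1]<-1<-2<-3<-45(<-[cH-]6[cH]1[cH]2[cH]4[cH]63)<-[NH2:5]CC[N:3]5S(=O)(=O)C`

Start at the metal: Ir1 carries hydride H1 and the nitrogens N3 and N5, with H5 on N5, and the partner is a ketone with C4 bonded to O7. `C[C@@H]1CCn2nc(COc3ccccc3)cc2[C:4]1=[O:7].[IrH+:1]<-1<-2<-3<-45(<-[cH-]6[cH]1[cH]2[cH]4[cH]63)<-[NH2:5]CC[N:3]5S(=O)(=O)C>>C[C@@H]1CCn2nc(COc3ccccc3)cc2[C@H:4]1[OH:7].[Ir+:1]1<-2<-3<-4<-5([NH:5]CC[N:3]1S(C)(=O)=O)<-[cH-]1[cH]5[cH]4[cH]2[cH]13`. Quick map of that ketone: C4 sits in a ring fused to a pyrazole, the pyrazole carries a phenoxymethyl group, and the carbon beside C4 bears a methyl group. In the starting complex Ir1 holds cyclopentadienyl and a mesylated ethylenediamine. An arrow in the drawing marks a ligand atom that lends electrons to the metal, and neighbouring carbons with arrows are held side-on as one unit. The charges drawn on the metal and on its ring cancel, and the complex is neutral. In kind, the step is a transfer of two hydrogens, one from iridium and one from nitrogen, to a carbonyl group. By the drawing, C4-H1 and O7-H5 form while Ir1-H1 and N5-H5 break. OrbMol v2 (a neural network potential) gave the structures and energies. At the start and at the end the two molecules form a single complex. Just this step of the cycle was computed. The aromatic ring on C4 faces the ring ligand of Ir1, and the opposite arrangement was not computed.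

The forecaster was given the structures, the type of step, the method and a remark on the start, and no number. The forecaster judged the metal hydride electron-rich, yet saw the plain ring ligand donating less than a fully methylated one and the sulfonyl group draining charge from N3, so hydride delivery looked competent and no more. The proton on N5 seemed acidic through its attachment to the metal, and its contact with O7 was taken as already paid for in the starting minimum. The forecaster reasoned that the link from the ketone to the electron-rich fused ring counted against the step, by dulling C4 and by costing conjugation once C4 pyramidalised, that the neighbouring methyl-bearing carbon added mild crowding, and that a weak attractive contact between the aromatic ring and the ring ligand helped in the gas phase. The forecaster therefore pictured one concerted, asynchronous outer-sphere step, hydride ahead of proton, with no charge separation to punish, and settled on a modest barrier from the bound complex. For the end form the forecaster paired an unsaturated metal amide, stabilised by nitrogen donation, with a secondary alcohol probably still hydrogen-bonded to N5, and let the lost conjugation tip a near cancellation slightly uphill. The forecaster judged that a step that balanced implied a fairly central, slightly early saddle point, with C4-H1 still long and Ir1-H1 only a little stretched past its resting length.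

What does the calculation find for the hydride? Ir1-H1 is 1.59 Å before the step and 1.99 Å at the transition state, and the guess for Ir1-H1 at the saddle point, 1.72 Å, turned out 0.27 Å too short. C4-H1 moves from 1.22 Å in the transition state to 1.10 Å after the step, and the guess for C4-H1 at the saddle, 1.60 Å, proved 0.38 Å too long. At the saddle point the hydride lies nearer to carbon than to the metal but still bridges both, and the proton is on the move. And the proton on N5? N5-H5 passes from 1.02 Å before the step to 1.16 Å in the transition state, and after the step O7-H5 measures 0.98 Å. No length is given for O7-H5 at the saddle point, where the method is less sure. What happens to the carbonyl? O7-C4 runs from 1.22 Å before the step to 1.32 Å in the transition state and to 1.40 Å after the step. How does the metal's grip on its nitrogens go? At the saddle point Ir1-N5 stands at 2.09 Å; it is 2.14 Å before the step and 1.98 Å after the step. Ir1-N3 comes to 2.05 Å in the transition structure, against 2.09 Å before the step and 1.99 Å after the step. How straight are the two paths? The angle Ir1-H1-C4 measures 147° at the saddle point, and the angle N5-H5-O7 measures 167° at the saddle.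

Then the energies. OrbMol v2 imitates ωB97M-V/def2-TZVPD; a small network trained at this level on like steps corrected its electronic energies. The electronic energies hold no zero-point energy, and a hydrogen moves in this step. Barriers count from the starting form, in gas-phase electronic energy. The path crosses a saddle point 23.2 kcal/mol above the start. The barrier is counted from one arrangement and conformer of the partners, and a lower one may exist. The forecast of 10.0 kcal/mol for the barrier proved 13.2 kcal/mol too low. The second minimum sits 9.0 kcal/mol above the first, and the end form faces a barrier of 14.2 kcal/mol for the way back. The guess for end minus start, 3.0 kcal/mol, ended up 6.0 kcal/mol too low.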